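Study notes, reactant end of the path: every bond still stands as drawn on the left, and the two partners are an alcohol and an imine. The step as drawn is `C[CH2:6][OH:4].C[C:9](C)=[N:7]c1ccccc1F>>C[CH:6]=[O:4].C[CH:9](C)[NH:7]c1ccccc1F`. The step drawn here, read from left to right, is an uncatalysed transfer of two hydrogens from an alcohol to an imine.

Reading the left side. In the alcohol, C6 carries a methyl group, O4, H6 and one more hydrogen, and O4 carries H4. In the imine, C9 carries two methyl groups and a double bond to N7, and N7 carries a benzene ring with a fluorine on the ring carbon next to the one bonded to N7. Reading the right side: the former H6 now sits on C9 and the former H4 on N7, so the hydrogen from carbon goes to carbon and the hydrogen from oxygen goes to nitrogen. Two bonds form, H6-C9 and H4-N7. Two bonds break, H6-C6 and O4-H4. C6-O4 rises to a double bond and C9-N7 drops to a single bond, which leaves a carbonyl group at C6 and an amine at N7. The methyl groups, the ring and the fluorine stay as they are in the drawing. The four distances to track along the path are H6-C9, H4-N7, H6-C6 and O4-H4, each with its bond order beside it.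

Conventions: the setting, unless another is named: electronic energy, B3LYP-D3(BJ)/def2-SVP, the gas phase, with a barrier measured from the complex of the two partners. The bond orders are of Wiberg's kind, in the IAO basis.

Take H6 and H4, the two hydrogens that move. Where do they stand near the start of the stretch of bond changes? The point at 3% of the stretch of the path in which the bonds change has an electronic energy at B3LYP-D3(BJ)/def2-SVP in the gas phase of 11.1 kcal/mol above the complex of the two partners, with 1.91 Å for H6-C9 (bond order 0.04), 1.63 Å for H4-N7 (0.15), 1.10 Å for H6-C6 (0.90), 0.99 Å for O4-H4 (0.72).

Where does the transition state lie? The transition state is reached at 41% of the stretch of the path in which the bonds change. How high is the climb to it? The climb comes out as a 30.1 kcal/mol barrier at B3LYP-D3(BJ)/def2-SVP in the gas phase, in electronic energy, above the complex of the two partners. Beside it stands a 37.0 kcal/mol barrier at ωB97M-V/def2-TZVP//B3LYP-D3(BJ)/def2-SVP in the gas phase, in electronic energy, above the complex of the two partners. How far have the bond changes come at that point? Judged by how far the bond changes have come at the transition state, 52% on average (under 40% early, over 60% late), the transition state is central; the per cent of the stretch says where it lies on the way, which is another measure. Along the path the bonds change in one stage.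

Now the same four bonds again, with H6 and H4 to locate once more. Where do they stand at the closing point of the stretch? The point at 99% of the stretch of the path in which the bonds change has an electronic energy at B3LYP-D3(BJ)/def2-SVP in the gas phase of 10.0 kcal/mol above the complex of the two partners, with 1.11 Å for H6-C9 (bond order 0.86), 1.02 Å for H4-N7 (0.86), 1.88 Å for H6-C6 (0.06), 1.90 Å for O4-H4 (0.04). The path goes on beyond the point at 99% of that stretch: the energy there is still 6.9 kcal/mol above the minimum at the product end of the path. The calculation puts the step at a reaction energy of 3.1 kcal/mol at B3LYP-D3(BJ)/def2-SVP in the gas phase, in electronic energy, between the minima at the two ends of the path.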